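Start with what you can read off the drawing, `C[CH2:4][OH:3].C[C:8](C(F)F)=[O:5]>>C[CH:4]=[O:3].C[C@H:8](C(F)F)[OH:5]`, and look at what sits on the reacting atoms. The step drawn here, read from left to right, is an uncatalysed transfer of two hydrogens from an alcohol to a carbonyl group. On the left you have two molecules. The alcohol `C[CH2:4][OH:3]` is ethanol: C4 carries a methyl group, the oxygen O3 and, among its hydrogens, H4, while H3 sits on O3. The ketone `C[C:8](=[O:5])C(F)F` has its carbonyl carbon C8, double-bonded to O5, flanked by a methyl group and a difluoromethyl group. What happens to the hydrogens? H4 passes from C4 to C8: H4-C4 breaks and H4-C8 forms. H3 passes from O3 to O5: O3-H3 breaks and H3-O5 forms. And the heavy atoms? C4-O3 rises to a double bond, giving the aldehyde `CC=O`. C8-O5 drops to a single bond, giving the alcohol `C[C@@H:8]([OH:5])C(F)F`, where C8 bears four different groups and is drawn with one configuration. The zero of every barrier is the separated molecules; barriers are told in electronic energy, at B3LYP-D3(BJ)/def2-SVP; every structure stays as optimised in the gas phase; a solvent model changes the energy alone. The barrier of this step is 19.9 kcal/mol in a conductor-like polarizable continuum model of acetonitrile, 19.0 kcal/mol in the SMD (solvation model based on density) continuum model of acetonitrile, and the shift is -0.9 kcal/mol. Across the 249 steps counted in this class, a median shift of -0.8 kcal/mol is found, and a span of -1.0 kcal/mol to -0.5 kcal/mol for eight of ten; this step, itself counted, lies within that span. If a further step of this class is in question, the estimate of the barrier in the SMD model of acetonitrile is the value in the conductor-like model of acetonitrile less 0.8 kcal/mol; that estimate has a margin of 0.3 kcal/mol (so far does the span reach from its median); what the margin covers is the shift's spread among the counted steps, not a model's error. This step's barrier by the rule is 19.9 kcal/mol less 0.8 kcal/mol, which is 19.1 kcal/mol, beside 19.0 kcal/mol computed in the SMD model of acetonitrile, so that 0.1 kcal/mol lies between the two, inside the margin; the barrier in the conductor-like model of acetonitrile, left as it is, lies 0.9 kcal/mol from the value computed in the SMD model of acetonitrile. On the same geometries the more reliable ωB97M-V/def2-TZVP puts this step's gas-phase barrier 9.1 kcal/mol higher than B3LYP-D3(BJ)/def2-SVP does.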